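Notes to self on the nitrone `C/[N+:2]([O-:5])=[CH:6]/c1ccccc1Cl` and the terminal alkyne `FC(F)C[C:9]#[CH:7]`, starting with who sits where. C6, the carbon end of the nitrone, carries one hydrogen and an ortho-chlorophenyl ring. N2 bears a methyl group. O5 bears nothing else. On the alkyne, C7 is the bare end with its hydrogen, and C9 holds the difluoroethyl chain, whose methylene stands between the triple bond and the two fluorines.

C6 and O5 each have to bond to one alkyne carbon, and there are two ways to pair them. The path called substituted carbon at oxygen runs `C/[N+:2]([O-:5])=[CH:6]/c1ccccc1Cl.FC(F)C[C:9]#[CH:7]>>C[N:2]1[O:5][C:9](CC(F)F)=[CH:7][C@@H:6]1c1ccccc1Cl`. Here C6-C7 and O5-C9 form. The path called substituted carbon at carbon runs `C/[N+:2]([O-:5])=[CH:6]/c1ccccc1Cl.FC(F)C[C:9]#[CH:7]>>C[N:2]1[O:5][CH:7]=[C:9](CC(F)F)[C@H:6]1c1ccccc1Cl`. Here C6-C9 and O5-C7 form. On either path C6-N2 drops to a single bond, C7-C9 drops from a triple to a double bond, and the reacting atoms make a ring of five atoms at the transition state. The two products differ in where the difluoroethyl chain stands: on the ring carbon bonded to O5 in one, on the ring carbon bonded to C6 in the other.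

What should the structures alone say? The forecaster reasoned that the chlorine would make C6 the demanding end of the nitrone. The forecaster expected that joining C6 to C9 would set the difluoroethyl chain right beside the ortho-chlorophenyl ring, and that this contact would lift the transition state. The other pairing should give C6 the small bare carbon C7 and should hand C9 to the undemanding O5. The forecaster thought that electronics would point the same way, with the larger frontier orbital coefficient on C7 matched to C6. The forecaster judged that the methylene would insulate the triple bond from the fluorines of the difluoroethyl group, and that this group would leave the preference in place. The forecaster expected that the substituted carbon at oxygen path would have the lower barrier, and that relief at C6 would supply the main share of the gap.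

Unless something else is named, an energy here is an electronic energy at ωB97M-V/def2-TZVP on geometries from B3LYP-D3(BJ)/def2-SVP in the gas phase and a barrier is counted from the separated molecules. The blind forecast that the substituted carbon at oxygen path would have the lower barrier holds: the barrier in electronic energy above the separated molecules at ωB97M-V/def2-TZVP//B3LYP-D3(BJ)/def2-SVP in the gas phase on the substituted carbon at carbon path, 14.4 kcal/mol, is higher than that on the substituted carbon at oxygen path, 11.4 kcal/mol. On the size of the gap, the blind forecast of 2.5 kcal/mol for the gap by which the substituted carbon at oxygen path would lie below the other, both barriers taken in electronic energy above the separated molecules at ωB97M-V/def2-TZVP//B3LYP-D3(BJ)/def2-SVP in the gas phase, came out 0.5 kcal/mol too small, which counts as a hit.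

Between the two transition states, the barrier in electronic energy above the separated molecules at ωB97M-V/def2-TZVP//B3LYP-D3(BJ)/def2-SVP in the gas phase of the substituted carbon at oxygen path lies 3.0 kcal/mol below that of the substituted carbon at carbon path. The substituted carbon at oxygen path is favoured over the substituted carbon at carbon path, of the paths computed. Turning from transition states to the products, the reaction energy in electronic energy between the separate, relaxed molecules of the two sides at ωB97M-V/def2-TZVP//B3LYP-D3(BJ)/def2-SVP in the gas phase on the substituted carbon at oxygen path, -50.8 kcal/mol, is lower than that on the substituted carbon at carbon path, -48.2 kcal/mol.

Now the transition states themselves. By bond order is meant the Wiberg bond order in the IAO basis, by charge the IAO charge, at B3LYP-D3(BJ)/def2-SVP. For the new bonds, C6-C7 stands at 37% of its change in bond order at the transition state of the substituted carbon at oxygen path, and O5-C9 stands at 30% of its change in bond order. Over on the other path, C6-C9 stands at 34% of its change in bond order at the transition state of the substituted carbon at carbon path, and O5-C7 stands at 35% of its change in bond order. At the transition state of the substituted carbon at carbon path, O5-C7 and C6-C9 are about equally far along. The transition state is early in both paths.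

Charges at the reacting atoms give the second comparison. At the nitrone carbon, the charge on C6 at the transition state of the substituted carbon at carbon path, -0.04 e, and that at the transition state of the substituted carbon at oxygen path, -0.02 e, are about the same. The alkyne carbons of the substituted carbon at oxygen path show -0.25 e on C7 at the transition state of the substituted carbon at oxygen path and 0.03 e on C9. Those of the other path show -0.14 e on C7 at the transition state of the substituted carbon at carbon path and -0.10 e on C9. At the nitrone oxygen, the charge on O5 at the transition state of the substituted carbon at carbon path, -0.41 e, is more positive than that at the transition state of the substituted carbon at oxygen path, -0.46 e.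

Does the barrier go with the charge on O5 at the transition state?

In this pair the lower barrier in electronic energy above the separated molecules at ωB97M-V/def2-TZVP//B3LYP-D3(BJ)/def2-SVP in the gas phase goes with the more negative charge on O5 at the transition state.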